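Look at the reaction as drawn, and ask what sits on and beside the reacting atoms: `C1CC1[C:3]([CH:7]=[CH2:2])=[O:6].C1C[CH:9]=[CH:1]1>>C1CC1[C:3]1=[CH:7][CH2:2][C@H:1]2CC[C@H:9]2[O:6]1`. The step drawn here, read from left to right, is a hetero-Diels-Alder reaction of a heterodiene with an alkene. What is the heterodiene? It is the ketone `[CH2:2]=[CH:7][C:3](=[O:6])C1CC1`: C3 carries O6 as its carbonyl oxygen, a cyclopropyl ring, and the vinyl group made of C7 and C2, with C2 as its methylene end. And the alkene? It is cyclobutene, `[CH:9]1=[CH:1]CC1`: C1 and C9 are its doubly bonded carbons, each with one hydrogen and each joined to one methylene group of the four-membered ring. Now read the right side, `[CH:7]1=[C:3](C2CC2)[O:6][C@@H:9]2CC[C@@H:1]2[CH2:2]1`. O6, C3, C7, C2, C1 and C9 make up a six-membered ring, and that ring shares C1-C9 with the four-membered ring. Which bonds are new? C2-C1 forms and O6-C9 forms, each joining one molecule to the other. Which are gone? You will find that none breaks outright, but C2-C7 drops to a single bond, C3-O6 drops to a single bond, and C1-C9 drops to a single bond. C7-C3 rises to a double bond, and O6 is now a ring oxygen between C3 and C9. By reaction energy is meant the difference between the separate, relaxed molecules of the two sides; electronic energies in the gas phase are used throughout; both levels are run on one set of geometries, from B3LYP-D3(BJ)/def2-SVP. This step's reaction energy reads -27.1 kcal/mol at B3LYP/def2-SVP and -34.6 kcal/mol at B3LYP-D3(BJ)/def2-SVP, a shift of -7.5 kcal/mol. Among the 174 steps counted for this class, the same change of level shifts the reaction energy by -6.8 kcal/mol in the median, by -8.8 kcal/mol to -5.6 kcal/mol in eight of ten; this step, one of those counted, lies inside that span. On a further step of the class, the reaction energy at B3LYP-D3(BJ)/def2-SVP is estimated as the one at B3LYP/def2-SVP less 6.8 kcal/mol, usually to within 2.0 kcal/mol, as far as that span reaches from the median; the margin tells how well the one level can stand in for the other in this class, not how accurate either is. On this step: -27.1 kcal/mol less 6.8 kcal/mol gives -33.9 kcal/mol; at B3LYP-D3(BJ)/def2-SVP the calculation gives -34.6 kcal/mol; the two values lie 0.7 kcal/mol apart, inside the margin.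

How often such an estimate holds was counted on some computed cases of the class; for further cases it may hold less often.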